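The bonds to be made and broken are read from the labelled reaction: `C[O:9][C@@H:6](C)[CH2:2]CO>>C[O+:9]=[C-:6]C.OC[CH3:2]`. Sorted by what happens to the bonds, this step stands with steps that start from one molecule, from two public data sets, recomputed at one level, in which likewise a carbon-hydrogen bond forms, a carbon-carbon bond breaks, a carbon-hydrogen bond breaks and a carbon-oxygen single bond becomes a double bond. The sorting looks at the changing bonds and at which of them share an atom, at nothing beyond in the molecule; the members hold up to 10 non-hydrogen atoms. The reactant `C[O:9][C@@H:6](C)[CH2:2]CO` is an open-chain alcohol with a chain of four carbons, a hydroxyl group at one end and a methyl group at the other. C6, a stereocentre as drawn, carries four different substituents: H6, that methyl group, O9 of a methoxy group, and the methylene carbon C2. C2 is joined to C6 and to the methylene carbon that bears the hydroxyl group. O9 has two single bonds, one to C6 and one to its methyl carbon, and no formal charge. Three changes centre on C6: C6-H6 breaks, C6-C2 breaks, and O9-C6 rises to a double bond. H6 ends on C2, where C2-H6 forms. The products are two separate molecules. `[CH3:2]CO` is ethanol, in which C2 is now a methyl carbon carrying the former H6. In `C[C-:6]=[O+:9]C` the O9-C6 double bond joins an O9 with a formal positive charge to a C6 with a formal negative charge, and C6 bears its methyl group and no hydrogen. At the saddle point three of the four named atoms form a ring, and the fourth lies outside it. In this class one molecule passes through the saddle point; its barriers here are measured from the minimum at the reactant end of the path, at B3LYP-D3(BJ)/def2-SVP, on that level's own geometries and harmonic frequencies, the gas ideal at 1 atm, 298.15 K. The Gibbs free energy of activation is the electronic barrier plus the changes in zero-point energy and thermal enthalpy, plus the entropy term, which is minus the temperature times the change in entropy. -6.3 kcal/mol: that is the correction of this step, whose barrier is 83.4 kcal/mol in electronic energy and 77.1 kcal/mol in free energy. The entropy term alone comes to -1.5 kcal/mol: a single molecule keeps its translation and nearly all its rotation on the way to the saddle point. 199 steps of the class are counted: their median correction is -4.2 kcal/mol, and four of five run from -6.1 kcal/mol to -3.2 kcal/mol; this step's correction lies under that range. With 4.2 kcal/mol taken off, the electronic barrier met the barrier in free energy within 1.9 kcal/mol in at least four of five counted steps; the same serves for a further step of the class. Here: 79.2 kcal/mol with the median correction, 77.1 kcal/mol by the calculation: 2.1 kcal/mol apart, outside the margin.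

How often such an estimate holds was counted on some computed cases of the class; for further cases it may hold less often.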